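`CC(=O)c1ccc([C@H:4]2[CH:8]=[CH:1][CH2:2][O:5][S@@:7]2=O)cc1>>CC(=O)c1ccc(/[CH:4]=[CH:8]/[CH:1]=[CH2:2])cc1.O=[S:7]=[O:5]`

`O=[S@:7]1[O:5][CH2:2][CH:1]=[CH:8][C@@H:4]1Cc1ccccc1>>O=[S:7]=[O:5].c1ccc(C/[CH:4]=[CH:8]/[CH:1]=[CH2:2])cc1`

The pair shown is made of two reactions of a single class: each time, from left to right as drawn, a retro-hetero-Diels-Alder loss of sulfur dioxide from a sultine to a diene.

Same in both, the 4-acetylphenyl member and the benzyl member: the left-hand side is one molecule, a sultine with a six-membered ring running C4, C8, C1, C2, O5, S7 and back to C4. S7 also carries a second oxygen outside the ring, and C8 and C1 are joined by the ring's carbon-carbon double bond. The right-hand side is two molecules: sulfur dioxide and an open-chain diene with the carbon chain C4, C8, C1, C2. Two bonds break, C4-S7 and C2-O5, and the ring is gone. C4-C8 rises to a double bond, C1-C2 rises to a double bond, and C8-C1 drops to a single bond. O5-S7 rises to a double bond in sulfur dioxide.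

The changed group is the one on C4, directly on an atom whose bonds change, on both sides. On the left-hand side, C4 bears it beside S7 and C8; on the right-hand side, C4 bears it at the end of the diene. In the 4-acetylphenyl member, C4 is bonded to a benzene ring, and the acetyl group stands on the ring carbon opposite that attachment. In the benzyl member, C4 is bonded to a methylene carbon, and that carbon carries a phenyl ring.

Neither the level nor the medium changes: each number is a reaction energy at B3LYP-D3(BJ)/def2-SVP in the gas phase; both reaction energies are defined alike: the difference between the separate, relaxed molecules of the two sides, with the left-hand side subtracted; structures are not part of the comparison: reactants and products are those of B3LYP-D3(BJ)/def2-SVP, and so are the harmonic frequencies; which member has the lower, that is the more negative, reaction energy is said only for differences above 1.0 kcal/mol; each free energy is that of ideal gases at 1 atm and 298.15 K; two product molecules have more free motion than the one reactant had, and only the free energy counts that gain of entropy.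

The reaction energies in electronic energy are 10.9 kcal/mol (the 4-acetylphenyl member) and 15.0 kcal/mol (the benzyl member); the 4-acetylphenyl member's reaction energy is the lower of the two, by 4.1 kcal/mol.

In free energy, -5.4 kcal/mol is computed as the reaction energy of the 4-acetylphenyl member, -1.8 kcal/mol as that of the benzyl member: a difference of 3.6 kcal/mol, and the 4-acetylphenyl member lies lower.

The difference, the benzyl member's reaction energy less the 4-acetylphenyl member's, is itself a reaction energy: that of a formal exchange, the benzyl member's reaction run forwards and the 4-acetylphenyl member's run backwards.

The step from electronic energy to free energy changes the reaction energy of the 4-acetylphenyl member by -16.3 kcal/mol and that of the benzyl member by -16.8 kcal/mol; that takes the difference from +4.1 kcal/mol to +3.6 kcal/mol: a change of 0.5 kcal/mol.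

The count for this class covers 306 pairs built from 266 reactions: a pair's difference changes by a median of 0.4 kcal/mol, against 16.2 kcal/mol for a reaction energy alone, both as sizes; in eight pairs out of ten the change is 0.7 kcal/mol or less; of 159 pairs with a lower member in electronic energy, that member is still the lower in free energy in 138, the other one in none, and the call is too close in 21; this pair was itself counted for the class.

In the case of one more pair from this class, the difference in free energy can be put equal to the one in electronic energy, a rule that is off by 0.7 kcal/mol or less eight times out of ten; in 138 of the 159 ranked pairs the lower member stays the same; single reaction energies are shifted at least twice as much, 16.2 kcal/mol against 0.4 kcal/mol in the median; agreement between the two settings is counted; the accuracy of the harmonic treatment is a separate matter.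

The rule, applied to this pair, misses by 0.5 kcal/mol, within the 0.7 kcal/mol allowed; and the 4-acetylphenyl member keeps the lower reaction energy from electronic energy to free energy.

How often such an estimate holds was counted on some computed cases of the class; for further cases it may hold less often.

Oxidised sulfur needs a larger basis than def2-SVP. With the geometries unchanged, a better level, ωB97M-V/def2-TZVP, gives electronic reaction energies of +6.0 kcal/mol for the 4-acetylphenyl member and +7.8 kcal/mol for the benzyl member.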